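Student: How far apart do two kinds of calculation put the barrier of this step, and what do I allow for on a next step of its kind?

Tutor: Begin with which groups sit on or next to the reacting atoms in the drawing, `[CH:3]#[N+:6][O-:4].C/[N:1]=[CH:2]/CC(F)(F)F>>C[N:1]1[CH:3]=[N:6][O:4][C@@H:2]1CC(F)(F)F`. The step drawn here, read from left to right, is a 1,3-dipolar cycloaddition of a nitrile oxide to an imine. The nitrile oxide `[CH:3]#[N+:6][O-:4]` is a chain of three heavy atoms. C3 bears one hydrogen and is joined by a triple bond to N6, and N6 is joined by a single bond to O4. As drawn, N6 carries a formal positive charge and O4 a formal negative charge. The imine `C/[N:1]=[CH:2]/CC(F)(F)F` has a methyl group on N1. N1 is joined by a double bond to C2, and C2 bears one hydrogen and a trifluoroethyl group: a methylene carbon attached to C2, with a trifluoromethyl group on that methylene.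

Now the bonds. Two bonds form between the molecules. C3-N1 is a new bond, joining the carbon end of the nitrile oxide to the imine nitrogen. O4-C2 is the other new bond, joining the oxygen end of the nitrile oxide to the imine carbon. C3-N6 drops to a double bond, and N1-C2 drops to a single bond.

The product `C[N:1]1[CH:3]=[N:6][O:4][C@@H:2]1CC(F)(F)F` holds a ring of five atoms, closed by the two new bonds, and every ring atom is neutral as drawn. N1 now bears its methyl group, C2 and C3. C3 bears its hydrogen and the double bond to N6. C2 now bears O4 beside N1, its hydrogen and the trifluoroethyl group, and it is a stereocentre, drawn with one configuration.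

On geometries from B3LYP-D3(BJ)/def2-SVP throughout: electronic energies in the gas phase, with barriers from the separated molecules. At B3LYP-D3(BJ)/def2-SVP this step's barrier is 9.0 kcal/mol, at B3LYP-D3(BJ)/def2-TZVP 11.2 kcal/mol: a move by +2.2 kcal/mol. For that change the class's median is +3.1 kcal/mol over 50 steps computed alike; eight of ten lie between +2.0 kcal/mol and +4.2 kcal/mol; this step lies inside that span. For a next step of this class computed alike: add the class's median to the barrier at B3LYP-D3(BJ)/def2-SVP and allow for 1.1 kcal/mol: in eight of ten or more of these steps the sum lay that near the barrier at B3LYP-D3(BJ)/def2-TZVP. For this step too the sum came within the allowance: 12.1 kcal/mol, 0.9 kcal/mol from its barrier at B3LYP-D3(BJ)/def2-TZVP; without the median added the miss is 2.2 kcal/mol; this step is one of the 50 steps counted.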